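`Fc1ccc([CH2:3]/[CH:5]=[CH:8]\[CH:11]=[CH:4]/[CH:7]=[CH2:1])cc1`

Let us stand at the board and read the structures as drawn. C3 carries a six-membered aryl ring with a fluorine opposite the point of attachment. C3 also carries H3 and joins C5, where a chain of alternating double and single bonds begins. That chain ends at C1, a methylene end, with C7 beside it. The step as drawn is `Fc1ccc([CH2:3]/[CH:5]=[CH:8]\[CH:11]=[CH:4]/[CH:7]=[CH2:1])cc1>>Fc1ccc(/[CH:3]=[CH:5]/[CH:8]=[CH:11]\[CH:4]=[CH:7]/[CH3:1])cc1`.

As drawn, from left to right, this step is a [1,7]-sigmatropic hydrogen shift.

Reading across the arrow, we see that H3-C3 breaks and H3-C1 forms. C5-C8, C11-C4 and C7-C1 each drop to a single bond. C3-C5, C8-C11 and C4-C7 each rise to a double bond. So the ring on C3 ends up attached to a double bond, and C1 ends up as a methyl carbon.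

What would a forecaster say from these structures alone? The forecaster reasoned that the aryl ring would weaken the breaking bond at C3. It reasoned that partial radical or anionic character at C3 would spread into the ring. It thought that the two cis double bonds would hold the chain ends close together. The forecaster concluded that the ring should ease the barrier. The product was expected to lie below the reactant. The forecaster argued that conjugation of the new double bond with the ring would stabilise the product, and it argued that an internal alkene replacing a terminal one would do the same.

Now we need energies. What follows is electronic energy at ωB97M-V/def2-TZVP on geometries from B3LYP-D3(BJ)/def2-SVP in the gas phase wherever nothing else is named, with each barrier counted from the reactant at its lowest located minimum. How high is the climb? The calculation gives a barrier in electronic energy above the reactant at its lowest located minimum at ωB97M-V/def2-TZVP//B3LYP-D3(BJ)/def2-SVP in the gas phase that comes to 25.2 kcal/mol. The blind forecast of 23.0 kcal/mol for the barrier in electronic energy above the reactant at its lowest located minimum at ωB97M-V/def2-TZVP//B3LYP-D3(BJ)/def2-SVP in the gas phase lies 2.2 kcal/mol under the calculated value.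

We now hold the geometries fixed and vary the method alone. With the saddle point and the minima on both sides kept as optimised at B3LYP-D3(BJ)/def2-SVP, the barrier in electronic energy above the reactant at its lowest located minimum in the gas phase comes to 18.2 kcal/mol at B3LYP-D3(BJ)/def2-SVP, 19.3 kcal/mol at B3LYP-D3(BJ)/6-31G(d), 20.4 kcal/mol at B3LYP-D3(BJ)/def2-TZVP and 25.2 kcal/mol at ωB97M-V/def2-TZVP. One rung of that ladder gets its own line on our board. Going from B3LYP-D3(BJ)/def2-SVP to B3LYP-D3(BJ)/def2-TZVP//B3LYP-D3(BJ)/def2-SVP, in electronic energy in the gas phase, raises the barrier, counted from the reactant at its lowest located minimum, by 2.2 kcal/mol.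

Where does the step lead? The path ends with a -4.9 kcal/mol reaction energy in electronic energy between the minima at the two ends of the path at ωB97M-V/def2-TZVP//B3LYP-D3(BJ)/def2-SVP in the gas phase. We also write down a -7.9 kcal/mol reaction energy in electronic energy between the minima at the two ends of the path at B3LYP-D3(BJ)/def2-SVP in the gas phase. Beside these we note a -4.7 kcal/mol reaction energy in electronic energy between the separate, relaxed molecules of the two sides at ωB97M-V/def2-TZVP//B3LYP-D3(BJ)/def2-SVP in the gas phase. The blind forecast of -7.0 kcal/mol for the reaction energy in electronic energy between the separate, relaxed molecules of the two sides at ωB97M-V/def2-TZVP//B3LYP-D3(BJ)/def2-SVP in the gas phase lies 2.3 kcal/mol under the calculated value.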